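Question: which bonds, named by their atom labels, have to be made and broken in `COc1cccc(-[c:2]2[n:8][n:4](C)[c:5](=O)[o:9]2)c1>>COc1cccc([C:2]#[N+:8][N-:4]C)c1.O=[C:5]=[O:9]`, and what is the barrier of this step? The step drawn here, read from left to right, is a loss of carbon dioxide from a 1,3,4-oxadiazol-2(3H)-one to a nitrile imine. Two bonds have to be broken, C2-O9 and N4-C5, and both lie in the ring of the reactant `COc1cccc(-[c:2]2[n:8][n:4](C)[c:5](=O)[o:9]2)c1`. That ring has five members: C2, N8, N4, C5 and O9 in sequence, with O9 closing back onto C2. No pair of atoms that stands apart in the reactant is bonded in the products, so what has to be made is bond order between atoms that are already neighbours. C2-N8 is a double bond in the ring as drawn and rises to a triple bond. C5-O9 is a single bond in the ring and rises to a double bond. N8 and N4 stay bonded to each other, and this link holds the three-atom chain of C2, N8 and N4 in one fragment. C5 and O9 make up the other fragment, along with the oxygen atom that C5 carries outside the ring as a carbonyl group. C2 bears a benzene ring, and that ring has a methoxy group in the meta position. N4 bears a methyl group. N8 and O9 bear no substituent. The benzene ring, the methoxy group and the methyl group have no bond among those that change. What is new in `C[N-:4][N+:8]#[C:2]c1cccc(OC)c1` is the pair of formal charges, positive on N8 and negative on N4, with the methyl group still on N4. What is new in `O=C=O` is a carbon with two double bonds to oxygen.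

Counted from the reactant at its lowest located minimum; in this class one molecule passes through the saddle point; all at B3LYP-D3(BJ)/def2-SVP, geometries and harmonic frequencies too, as an ideal gas at 298.15 K and 1 atm. A Gibbs free energy of activation adds to the electronic barrier the changes in zero-point energy, thermal enthalpy and, times minus the temperature, entropy. This reaction's barrier: 53.5 kcal/mol in electronic energy, 48.8 kcal/mol in free energy; the correction is -4.7 kcal/mol. By itself the entropy term is -2.2 kcal/mol: on one molecule's way to the saddle point, translation and nearly all rotation stay as they were. 83 reactions of the class are counted: their median correction is -5.0 kcal/mol, and four of five run from -5.7 kcal/mol to -4.2 kcal/mol; here it lies inside that range. A margin of 0.8 kcal/mol around the electronic barrier less 5.0 kcal/mol took in at least four in five of these reactions: keep it for a further reaction. Here: 48.5 kcal/mol with the median correction, 48.8 kcal/mol by the calculation: 0.3 kcal/mol apart, inside the margin.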